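In `Fc1c(F)c(F)c([C:2](=[CH2:1])[N-:9][N+:8]#[C:7]c2ccccc2)c(F)c1F>>Fc1c(F)c(F)c([C:2]2=[N:9][N:8]=[C:7](c3ccccc3)[CH2:1]2)c(F)c1F` the bond to be made is C7-C1, and the bonds to be reduced in order are C7-N8 and C2-C1. The step drawn here, read from left to right, is a 1,5-electrocyclisation of an N-vinyl nitrile imine. The reactant is an open chain of five labelled atoms: C1, C2, N9, N8 and C7. C1 is a terminal methylene carbon, joined by a double bond to C2. C2 carries a pentafluorophenyl group, a benzene ring with fluorine on all five remaining positions, and its third bond goes to N9. N9 bears the formal negative charge and is singly bonded to N8. N8 bears the formal positive charge and is triply bonded to C7, and C7 carries an unsubstituted phenyl group. The two ends of the chain are C1 and C7, with C2, N9 and N8 between them. Joining these ends closes the chain. C7-C1 forms as a new single bond, and C2-C1 drops to a single bond. N9-C2 rises to a double bond. C7-N8 passes from the triple bond as drawn to a double bond. The link between the two nitrogen atoms is drawn single on both sides, and no hydrogen moves. The product is a neutral five-membered ring of C2, N9, N8, C7 and C1 with no formal charges. In it C1 keeps its two hydrogens and now lies between C2 and C7, while C2 bears the pentafluorophenyl group and C7 the phenyl group. On geometries from B3LYP-D3(BJ)/def2-SVP throughout: electronic energies in the gas phase, with barriers from the reactant at its lowest located minimum. From B3LYP-D3(BJ)/def2-SVP to B3LYP-D3(BJ)/def2-TZVP this step's barrier goes from 17.7 kcal/mol to 16.8 kcal/mol: by -0.9 kcal/mol. Among the 100 steps of its class computed alike the median move is -1.2 kcal/mol; between -1.5 kcal/mol and -0.8 kcal/mol lie eight of ten: this step lies inside that span. In eight of ten or more of these steps the class's median, added to the barrier at B3LYP-D3(BJ)/def2-SVP, gave the barrier at B3LYP-D3(BJ)/def2-TZVP to within 0.4 kcal/mol: on a next step of the class computed alike allow for that much. On this step itself 17.7 kcal/mol with the median added gives 16.5 kcal/mol, 0.3 kcal/mol from the 16.8 kcal/mol at B3LYP-D3(BJ)/def2-TZVP: within that allowance; with nothing added the two barriers lie 0.9 kcal/mol apart; this step is itself among the 100 steps counted.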